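Let us begin with what the drawing gives us in the reactant, `C/[C:5](=[CH:4]/[C:1](c1cccc([N+](=O)[O-])c1)=[O:3])[O:9][SiH3:6]`. C5 carries a methyl group and O9, and O9 carries the silyl group with Si6. C1 carries O3 and a phenyl ring with a nitro group in the meta position. C4 bears one hydrogen and joins C1 to C5.

Now we write the whole step on the board: `C/[C:5](=[CH:4]/[C:1](c1cccc([N+](=O)[O-])c1)=[O:3])[O:9][SiH3:6]>>C[C:5](/[CH:4]=[C:1](/c1cccc([N+](=O)[O-])c1)[O:3][SiH3:6])=[O:9]`.

As drawn, from left to right, this step is a 1,5-shift of a silyl group between the two oxygens of a silyl enol ether of a 1,3-dicarbonyl compound.

Reading across the arrow, O3-Si6 forms and O9-Si6 breaks. In the frame between the two oxygens, C1-C4 rises to a double bond and C5-O9 rises to a double bond, while O3-C1 drops to a single bond and C4-C5 drops to a single bond. That leaves us with several open questions. Where does Si6 stand between O9 and O3 at the saddle point? How far has each bond to silicon come there? Does the charge on silicon and on the two oxygens shift on the way? And how high is the climb?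

We take the geometry to begin with. Silicon starts from O9-Si6 at 1.72 Å at the reactant end of the path, and it ends with O3-Si6 at 1.73 Å at the product end of the path. Between these two ends the calculation locates a saddle point with a single imaginary frequency of 236i cm-1, and the optimised structure has 1.90 Å for O3-Si6 and 1.90 Å for O9-Si6 at the transition state.

To go from lengths to bonding, we fix our terms: charges are IAO charges and bond orders are Wiberg bond orders in the IAO basis, at B3LYP-D3(BJ)/def2-SVP. For the two bonds to silicon, we write down O3-Si6 with a bond order of 0.47 at the transition state and O9-Si6 with a bond order of 0.47. O3-Si6 has covered 60% of the way to its product bond order, and O9-Si6 has covered 41% of the way to its product bond order. In the carbon chain we find C1-C4 with a bond order of 1.35 and C4-C5 with a bond order of 1.35. The two carbon-oxygen bonds stand at C5-O9 with a bond order of 1.39 and O3-C1 with a bond order of 1.36. On average the two forming and breaking bonds stand at 51% of their change in bond order, and this is a central transition state.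

Next we turn to the charges, atom by atom. Silicon has a charge of 0.87 e on Si6 at the reactant end of the path, then a charge of 0.85 e on Si6 at the transition state. The oxygen that holds silicon at the start has a charge of -0.52 e on O9 at the reactant end of the path, then a charge of -0.47 e on O9 at the transition state. Its partner across the frame has a charge of -0.45 e on O3 at the reactant end of the path, then a charge of -0.48 e on O3 at the transition state.

That brings us to the climb, and we need our energy convention: the level is ωB97X-D/def2-SVP//B3LYP-D3(BJ)/def2-SVP in the gas phase and the energies are given in electronic energy, unless something else is named; a barrier is counted from the reactant at its lowest located minimum. The calculation gives this step a barrier of 4.6 kcal/mol in electronic energy above the reactant at its lowest located minimum at ωB97X-D/def2-SVP//B3LYP-D3(BJ)/def2-SVP in the gas phase. And where does the step end? Across the arrow we arrive at a 0.9 kcal/mol reaction energy in electronic energy between the separate, relaxed molecules of the two sides at ωB97X-D/def2-SVP//B3LYP-D3(BJ)/def2-SVP in the gas phase.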